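The bonds that have to be made and those that have to give up bond order carry the atom labels of the reaction `Cl[C:5]#[N+:2][N-:7]c1ccccc1.C1C[C:6](=[O:9])C1>>Cl[C:5]1=[N:2][N:7](c2ccccc2)[C:6]2(CCC2)[O:9]1`. As drawn, from left to right, this step is a 1,3-dipolar cycloaddition of a nitrile imine to a carbonyl group. One reactant, `Cl[C:5]#[N+:2][N-:7]c1ccccc1`, is an open chain of three atoms, C5, N2 and N7. C5 bears a chlorine atom and is joined to N2 by a triple bond; N2 carries the formal positive charge and a single bond to N7; N7 carries the formal negative charge and a phenyl group. The other reactant, `C1C[C:6](=[O:9])C1`, is cyclobutanone: C6 is the carbonyl carbon, doubly bonded to O9, and it is a member of a four-membered ring completed by three methylene groups. The reacting ends of the chain are C5 and N7, and the reacting atoms of the ketone are C6 and O9. Two bonds form, and the labels fix the pairing: C5-O9 forms between the chlorine-bearing carbon and the carbonyl oxygen, and N7-C6 forms between the phenyl-bearing nitrogen and the carbonyl carbon. The opposite pairing, C5 to C6 and N7 to O9, is absent from the reaction as drawn. C5-N2 drops to a double bond, and O9-C6 drops to a single bond. No bond to chlorine, to the phenyl group or within the four-membered ring changes as drawn. At the saddle point the reacting atoms form a ring of five atoms. The product, `Cl[C:5]1=[N:2][N:7](c2ccccc2)[C:6]2(CCC2)[O:9]1`, holds a new five-membered ring of C5, N2, N7, C6 and O9, and neither nitrogen carries a formal charge. In it C5 bears chlorine, O9 and the double bond to N2, N7 bears the phenyl group, N2 and C6, and C6 bears O9, N7 and two methylene groups of the four-membered ring, which now shares C6 with the new ring as a spiro centre. B3LYP-D3(BJ)/def2-SVP for energies, geometries and harmonic frequencies alike, ideal gases at 298.15 K and 1 atm each; in this class two molecules meet at the saddle point, and barriers count from the separated molecules. Added here are the changes in zero-point energy and thermal enthalpy and the entropy term, which is minus the temperature times the change in entropy. 3.5 kcal/mol in electronic energy, 18.3 kcal/mol in free energy: a correction of +14.8 kcal/mol. Two molecules become one unit at the saddle point, so free motion turns into vibration: the entropy term alone comes to +14.1 kcal/mol. In the 39 reactions counted for this class the median correction is +13.7 kcal/mol, four in five from +12.8 kcal/mol to +14.8 kcal/mol; here it lies at the upper end of that range. Adding 13.7 kcal/mol to the electronic barrier of each of these reactions gave the one in free energy to within 1.1 kcal/mol in at least four cases in five: the margin to keep. Here: 17.2 kcal/mol by the sum, 18.3 kcal/mol by the calculation: 1.1 kcal/mol apart, inside the margin.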